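Two open cations are compared, `[CH2:1]=[CH:8][C+](Br)[CH:9]=[CH2:7]` for the bromo member and `[CH2:1]=[CH:8][C+]([CH:9]=[CH2:7])C(C)(C)C` for the tert-butyl member. Each is a chain of five carbons with the formal positive charge on the central carbon. That carbon is bonded to C8 and C9, which carry the methylene ends C1 and C7. The one group that differs stands on this central carbon, and neither of the atoms that join, C1 and C7, is its neighbour. Ring closure joins the two ends: C1-C7 forms, C1-C8 drops to a single bond, and C9-C7 drops to a single bond. The drawn products, `BrC1=[CH:9][CH2:7][CH2:1][CH+:8]1` and `CC(C)(C)C1=[CH:9][CH2:7][CH2:1][CH+:8]1`, are five-membered rings in which the carbon with the group has a double bond to C9 and the formal positive charge stands on C8.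

The forecaster reasoned that the central carbon would lose positive charge on the way to the ring. It reasoned that the tert-butyl group would stabilise the open cation noticeably and that this stabilisation would be largely lost as the ring closed. It thought that the tert-butyl member would start from a deeper well. The forecaster judged that bromine would be a weaker net stabiliser of the cation, and it argued that inductive withdrawal by bromine would work against the reactant. It expected this to raise the open bromo cation toward the transition state. The forecaster expected the bromo member to have the lower barrier by a definite margin.

The level is ωB97M-V/def2-TZVP//B3LYP-D3(BJ)/def2-SVP in the gas phase and the energies are given in electronic energy, unless something else is named; a barrier is counted from the reactant at its lowest located minimum. On the order of the two barriers, the blind forecast that the bromo member would have the lower barrier does not hold: the barrier in electronic energy above the reactant at its lowest located minimum at ωB97M-V/def2-TZVP//B3LYP-D3(BJ)/def2-SVP in the gas phase for the tert-butyl member, 6.7 kcal/mol, is lower than that for the bromo member, 10.7 kcal/mol. The blind forecast of 3.0 kcal/mol for the gap by which the bromo member would lie below the other, both barriers taken in electronic energy above the reactant at its lowest located minimum at ωB97M-V/def2-TZVP//B3LYP-D3(BJ)/def2-SVP in the gas phase, came out 7.0 kcal/mol too large. In terms of the one exchanged group, the barrier in electronic energy above the reactant at its lowest located minimum at ωB97M-V/def2-TZVP//B3LYP-D3(BJ)/def2-SVP in the gas phase of the bromo member lies 4.0 kcal/mol above that of the tert-butyl member.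

Attention now goes to the bond that closes the ring, at the transition state of each member. C1-C7 at the transition state of the tert-butyl member, 2.22 Å, is longer than that bond at the transition state of the bromo member, 2.18 Å. How far that bond has come needs a measure of bonding: the bond orders are of Wiberg's kind, in the IAO basis, at B3LYP-D3(BJ)/def2-SVP. The share of its change in bond order that C1-C7 has made at the transition state of the tert-butyl member, 32%, and that at the transition state of the bromo member, 36%, are about the same. Along the path as a whole, the transition state is early in both members.

The step ends in the five-membered ring cations: the reaction energy in electronic energy between the separate, relaxed molecules of the two sides at ωB97M-V/def2-TZVP//B3LYP-D3(BJ)/def2-SVP in the gas phase for the tert-butyl member, -22.2 kcal/mol, is lower than that for the bromo member, -16.9 kcal/mol. A last pair of barriers stands beside the first: the barrier in electronic energy above the reactant at its lowest located minimum at B3LYP-D3(BJ)/def2-SVP in the gas phase for the bromo member, 14.1 kcal/mol, is higher than that for the tert-butyl member, 7.8 kcal/mol.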